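How high is the barrier for this step? I cannot say yet. I turn to the drawing.

`[Pd+:4](<-[P:6](C)(C)C)(<-[OH:3][B-:2]([c:1]1ccc(F)cc1)(O)O)[c:5]1nn2c(c(nc2c(c1C)C)-c1ccc(cc1)S(C)(=O)=O)-c1ccc(cc1)F>>[Pd:4]([c:5]1nn2c(-c3ccc(F)cc3)c(-c3ccc(S(C)(=O)=O)cc3)nc2c(C)c1C)(<-[OH:3][B:2](O)O)([c:1]1ccc(cc1)F)<-[P:6](C)(C)C`

I need numbers, and one source supplies them all. A neural network potential, OrbMol v2, did the calculation. Now I read the start. Pd4 has a formal positive charge and three partners: P6, O3 and C5. C5 belongs to a fused pair of aromatic rings, one six-membered and one five-membered, with three ring nitrogens. The six-membered ring bears two methyl groups next to each other. The five-membered ring bears a fluorophenyl group and a methylsulfonylphenyl group on neighbouring carbons. O3 is a hydroxy oxygen that bridges Pd4 and B2. B2 has four partners and a formal negative charge: O3, two further hydroxy groups, and C1. C1 sits in a second fluorophenyl ring, with the fluorine opposite it. That ring is the group that moves. At the end it sits on Pd4, and B2 keeps its three oxygens. What happens here is a transmetalation from boron to palladium. Pd4-C1 forms and C1-B2 breaks. P6 belongs to trimethylphosphine. This is one step of the cycle, from a complex taken as formed.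

The drawing leaves the geometry open. How far along is the transfer at the saddle point? Pd4-C1 moves from 2.33 Å through 2.16 Å at the saddle point to 2.05 Å. At the start C1-B2 is 1.65 Å, at the saddle point 2.01 Å. Does O3 keep its hold on Pd4 meanwhile? Pd4-O3 is 2.12 Å at the start and 2.14 Å at the saddle point. The angle C1-Pd4-O3 reads 81° at the saddle point, against 70° at the start and 88° at the end. How do the partners sit around the metal? At the saddle point the four atoms on Pd4 pair off, C1 across from P6 and O3 across from C5. The angle P6-Pd4-C1 is 174° at the saddle point and 173° at the end. What happens at P6? Pd4-P6 is 2.23 Å at the start, 2.27 Å at the saddle point and 2.34 Å at the end.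

Now I come back to my question. All is gas phase and electronic energy, with the starting form as the zero. I read a saddle point 12.2 kcal/mol above the start. Only one starting conformer was followed. I also note a return barrier of 13.6 kcal/mol. The end lies 1.4 kcal/mol below the start. One last line for my notes. The potential copies ωB97M-V/def2-TZVPD.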